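`C[S:5]Cc1ccco1.CO[CH2:6][Br:1]`

How does this sulfide react with this bromide, and how high is the barrier on the way?

Good question, so let us go slowly and start from what is drawn. S5 carries a methyl group and a methylene group. That methylene leads to a furan ring, five atoms with one oxygen among them. C6 is a methylene carbon with Br1 on it and the oxygen of a methoxy group next to it. The reaction as drawn is `C[S:5]Cc1ccco1.CO[CH2:6][Br:1]>>CO[CH2:6][S@@+:5](C)Cc1ccco1.[Br-:1]`. S5-C6 forms and C6-Br1 breaks. S5 ends with a positive formal charge, and Br1 ends as bromide.

As drawn, from left to right, this step is a bimolecular alkylation of a sulfide by an alkyl halide to a sulfonium salt.

Now let us think forward from these structures. The forecaster reasoned that the oxygen next to C6 should stabilise positive charge at that carbon as bromide departs. It expected that oxygen to polarise and lengthen the carbon-bromine bond. The forecaster concluded that C6-Br1 would stretch considerably before S5 came close. The forecaster argued that the activated substrate should ease the barrier, and it reasoned that the polar medium should ease it further. A transition state central in geometry was expected, with C6-Br1 stretched and S5-C6 partly formed. The forecaster thought the path should run in a single continuous stage, since a species with that charge at C6 should be no true minimum with S5 nearby.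

Now we can follow the path itself. To read the numbers, note that energies are given in electronic energy at B3LYP-D3(BJ)/ma-def2-SVP (with p functions on hydrogen) in a conductor-like polarizable continuum model of acetonitrile, unless something else is named, and a barrier is counted from the complex of the two partners; the geometries were optimised in that medium too. The bond orders are of Wiberg's kind, in the IAO basis and the charges are IAO charges.

Keep your eye on S5-C6 and C6-Br1. At 24% of the stretch of the path in which the bonds change the electronic energy at B3LYP-D3(BJ)/ma-def2-SVP (with p functions on hydrogen) in a conductor-like polarizable continuum model of acetonitrile is 4.9 kcal/mol above the complex of the two partners, with S5-C6 at 3.02 Å (bond order 0.07), C6-Br1 at 2.44 Å (0.53).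

Where does the transition state lie? The transition state comes at 50% of the stretch of the path in which the bonds change. The blind forecast that the transition state would be central holds: the two forming and breaking bonds have made 49% of their change in bond order at the transition state, on average: by that measure (under 40% early, over 60% late) it is central; where it lies on the way, in per cent of the stretch, is another measure.

How high is the barrier? The calculation finds a 10.6 kcal/mol barrier in electronic energy above the complex of the two partners at ωB97M-V/def2-TZVP//B3LYP-D3(BJ)/ma-def2-SVP (with p functions on hydrogen) in a conductor-like polarizable continuum model of acetonitrile. It also finds a 6.5 kcal/mol barrier in electronic energy above the complex of the two partners at B3LYP-D3(BJ)/ma-def2-SVP (with p functions on hydrogen) in a conductor-like polarizable continuum model of acetonitrile. The blind forecast of 12.0 kcal/mol for the barrier in electronic energy above the complex of the two partners at B3LYP-D3(BJ)/ma-def2-SVP (with p functions on hydrogen) in a conductor-like polarizable continuum model of acetonitrile came out 5.5 kcal/mol too high.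

Do S5-C6 and C6-Br1 change together or one after the other? The blind forecast that C6-Br1 would change before S5-C6 along the path has the numbers leaning in its favour: they put C6-Br1 ahead, though not by enough on every measure for a firm call.

And how many stages does the path run in? The forecast that the path would run in one stage holds: the path runs in one stage.

Past the transition state, look again at S5-C6 and C6-Br1. At 74% of the stretch of the path in which the bonds change the electronic energy at B3LYP-D3(BJ)/ma-def2-SVP (with p functions on hydrogen) in a conductor-like polarizable continuum model of acetonitrile is 4.8 kcal/mol above the complex of the two partners, with S5-C6 at 2.35 Å (bond order 0.52), C6-Br1 at 3.05 Å (0.09). At 74% of that stretch the path is not yet at its end: the energy there lies 10.1 kcal/mol above the minimum at the product end of the path. The calculation gives a -5.3 kcal/mol reaction energy in electronic energy between the minima at the two ends of the path at B3LYP-D3(BJ)/ma-def2-SVP (with p functions on hydrogen) in a conductor-like polarizable continuum model of acetonitrile.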